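In `c1ccccc1[C@H]1Cc2cc([c:7]([O:10][C:6](C)([CH:5]=[CH2:1])C)[cH:9][c:2]2OC1)OC>>O(C)C1=CC2C[C@@H](CO[C:2]=2[C@@H:9]([CH2:1][CH:5]=[C:6](C)C)[C:7]1=[O:10])c1ccccc1`, one bond has to be made, C1-C9, and one has to be broken, C6-O10. In kind, the step is a Claisen shift of an allyl aryl ether. In the reactant, O10 links C7 of the ring to C6, a carbon that carries two methyl groups and C5, and C5 is joined by a double bond to the terminal methylene carbon C1. C9 is a ring carbon bearing hydrogen, flanked by C7 and C2, and C2 bears the oxygen of a second ring, which holds a phenyl group. The ring neighbour of C7 on its other side bears a methoxy group. The drawn product demands further changes. O10-C7 becomes double, that of a ketone. C5-C6 rises to a double bond and C1-C5 becomes a single bond, which places the two methyl groups on an alkene carbon. C7-C9 and C9-C2 each drop to a single bond, and C9 keeps its hydrogen.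

How long are the forming and breaking bonds at the transition state? Two lengths give the scale: C6-O10 measuring 1.45 Å in the path's first minimum, and C1-C9 measuring 1.57 Å at the product end. The saddle point shows lengths of 2.18 Å for C1-C9 and 2.09 Å for C6-O10 at the transition state. The next question concerns the bonding itself, and here bond orders are Wiberg values, taken from GFN2-xTB. What bond orders do the two reacting bonds have at the transition state? The calculation finds C1-C9 with a bond order of 0.33 in the transition state and C6-O10 with a bond order of 0.29. And the bonds around them? The ring around C9 contains C7-C9 with a bond order of 1.22 and C9-C2 with a bond order of 1.21. The oxygen on the ring appears in O10-C7 with a bond order of 1.44. The allyl unit of C1, C5 and C6 contains C5-C6 with a bond order of 1.39 and C1-C5 with a bond order of 1.50.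

How large is the barrier? Energies now enter, and they keep to the setting: gas-phase electronic energy, with barriers measured from the reactant-side minimum, except where stated. The source of both geometries and energies is OrbMol v2, a neural network potential. The computation returns a barrier of 30.9 kcal/mol. Where does the step end? The drawn step carries a 3.1 kcal/mol reaction energy, from one end of the path to the other. The path was traced from one starting conformer. The potential approximates ωB97M-V with def2-TZVPD. A shift fitted to DFT on steps of this kind lowered the energy of the saddle point by three tenths of a kcal/mol.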